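Let us look at the two molecules before anything else. The first is `CN(C)[C:7](O)=[O:3]`, and you can see that its carbon C7 carries three neighbours with lone pairs: the doubly bonded oxygen O3, a hydroxyl group and a dimethylamino group. The second is `[NH2:6][CH:9]=[CH2:4]`, a vinyl group whose inner carbon C9 bears an amino group with nitrogen N6, and whose outer carbon is the methylene end C4. The product is `[H]/[N:6]=[CH:9]/[CH2:4][C:7](O)(N(C)C)[OH:3]`.

Which bonds have to change? C7-C4 forms and O3-H6 forms, while N6-H6 breaks. In the drawing C9-C4 drops to a single bond, N6-C9 rises to a double bond, and C7-O3 drops to a single bond. Count the atoms involved, N6, H6, O3, C7, C4 and C9, and you have the ring of six atoms at the transition state.

What would you expect from the drawings alone? A forecaster who saw only the structures reasoned that the amino group on C9 pushes electrons toward C4, though only moderately for a primary amine. The forecaster thought that the hydroxyl and dimethylamino groups on C7 blunt its appetite for a nucleophile, and it reasoned that turning the flat carbon into a tetrahedral one costs extra. The forecaster argued that the gas phase offers no help, and its barrier guess was set accordingly. The forecaster reasoned that O3 becomes basic enough for the proton only once the new carbon-carbon bond feeds density into it, so the path should run in two stages through a single saddle point. For the hydrogen itself, the forecaster pictured the loss of its old bond and the making of its new one going together. The forecaster judged the reaction roughly thermoneutral, so the transition state should be central.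

Now walk the path with me. Two conventions come in here: unless something else is named, an energy here is an electronic energy at B3LYP-D3(BJ)/def2-SVP in the gas phase, and a barrier is counted from the complex of the two partners. Also, by bond order is meant the Wiberg bond order in the IAO basis, by charge the IAO charge.

Where do the atoms stand at the reactant end of the stretch? Look at the gap between the two carbons and at where the hydrogen sits: at 3% of the stretch of the path in which the bonds change the electronic energy at B3LYP-D3(BJ)/def2-SVP in the gas phase is 27.3 kcal/mol above the complex of the two partners, with C7-C4 at 2.33 Å (bond order 0.12), O3-H6 at 1.86 Å (0.06), N6-H6 at 1.01 Å (0.85).

How high is the top? The calculation finds a 41.5 kcal/mol barrier in electronic energy above the complex of the two partners at B3LYP-D3(BJ)/def2-SVP in the gas phase. A second functional on the same geometry yields a 41.5 kcal/mol barrier in electronic energy above the complex of the two partners at ωB97M-V/def2-TZVP//B3LYP-D3(BJ)/def2-SVP in the gas phase. On the height, then, the blind forecast of 30.0 kcal/mol for the barrier in electronic energy above the complex of the two partners at B3LYP-D3(BJ)/def2-SVP in the gas phase came out 11.5 kcal/mol too low.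

Where on the path is that top? The transition state comes at 54% of the stretch of the path in which the bonds change. Regarding its character, the blind forecast that the transition state would be central does not hold: judged by how far the bond changes have come, the transition state is early.

Past the top, keep your eye on the hydrogen between N6 and O3: at 73% of the stretch of the path in which the bonds change the electronic energy at B3LYP-D3(BJ)/def2-SVP in the gas phase is 34.3 kcal/mol above the complex of the two partners, with C7-C4 at 1.70 Å (bond order 0.81), O3-H6 at 1.17 Å (0.51), N6-H6 at 1.35 Å (0.37).

What is the sequence of the carbon-carbon bond and the proton transfer? In the calculation, along the path C7-C4 changes before O3-H6. As for the two bonds to the hydrogen, the blind forecast that the two bonds would change together along the path holds: along the path O3-H6 and N6-H6 change together. The forecast that the path would run in two stages does not hold: along the path the bonds change in one stage.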